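`[CH:9]#[N+:8][S-:7].CC[C:1](C1CC1)=[O:5]`

One group separates the two reactions: the substituent on C9 is a hydrogen in one member and a difluoromethyl group in the other. The hydrogen member starts from `C#[N+][S-]`, the difluoromethyl member from `FC(F)C#[N+][S-]`, and both meet the same ketone, `CCC(=O)C1CC1`. For the difluoromethyl member the whole step is drawn as `FC(F)[C:9]#[N+:8][S-:7].CC[C:1](C1CC1)=[O:5]>>CC[C@:1]1(C2CC2)[S:7][N:8]=[C:9](C(F)F)[O:5]1`.

Where does the varied group stand relative to the reacting atoms? The drawing settles that much. C9-O5 forms, S7-C1 forms, and the product `CC[C@@:1]1(C2CC2)[O:5][C:9](C(F)F)=[N:8][S:7]1` holds a five-membered ring of C1, S7, N8, C9 and O5. The varied group stands directly on C9, an atom that gains a bond. S7, the atom of the other new bond, stands two bonds away from C9.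

The drawing settles nothing else, and a sceptic has to ask what remains open. Does a group on C9 touch the barrier at all, and in which direction? Does it pull one new bond ahead of the other? Does it change where the step ends?

Energies come first, and their terms need fixing: the level is ωB97M-V/def2-TZVP//B3LYP-D3(BJ)/def2-SVP in the gas phase and the energies are given in electronic energy, unless something else is named; a barrier is counted from the separated molecules. With both pairs of partners in hand, going from the hydrogen member to the difluoromethyl member lowers the barrier in electronic energy above the separated molecules at ωB97M-V/def2-TZVP//B3LYP-D3(BJ)/def2-SVP in the gas phase by 3.5 kcal/mol, from 9.9 kcal/mol to 6.4 kcal/mol.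

A barrier is one number, and the saddle point holds two new bonds. What happens to those bonds needs a yardstick of its own: the bond orders are of Wiberg's kind, in the IAO basis, at B3LYP-D3(BJ)/def2-SVP. The group stands on C9. The bond to ask about is therefore C9-O5, measured against S7-C1. Has the bond at the substituted carbon run ahead of the bond at sulfur? In the calculation, at the transition state of the difluoromethyl member, C9-O5 and S7-C1 are about equally far along. And in the hydrogen member? C9-O5 and S7-C1 are about equally far along at the transition state of the hydrogen member.

That compares the bonds within each member. Where does the saddle point stand on the path from reactants to product? The transition state is early in both members. And how do the members compare with each other, bond by bond? The two members are about the same in the mean share of their change in bond order that the two forming bonds have made, the share of its change in bond order that C9-O5 has made, the share of its change in bond order that S7-C1 has made and the synchronicity, all at the transition state.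

The end of the step is still open. In the product, O5-C1 has dropped to a single bond and C9-N8 stands as a double bond, in both members. How do the two reaction energies compare? The reaction energy in electronic energy between the separate, relaxed molecules of the two sides at ωB97M-V/def2-TZVP//B3LYP-D3(BJ)/def2-SVP in the gas phase for the difluoromethyl member, -42.6 kcal/mol, is lower than that for the hydrogen member, -37.3 kcal/mol.

One last doubt remains: is the difference in barrier tied to a single method? The barrier in electronic energy above the separated molecules at B3LYP-D3(BJ)/def2-SVP in the gas phase for the difluoromethyl member, 3.3 kcal/mol, is lower than that for the hydrogen member, 6.9 kcal/mol.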